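What sits on the reacting atoms? Take one member as drawn: `Clc1ccccc1[C:9]#[N+:3][O-:2].C1CC1[C:4]#[CH:1]>>Clc1ccccc1-[c:9]1[n:3][o:2][cH:1][c:4]1C1CC1`. In the nitrile oxide `[O-:2][N+:3]#[C:9]c1ccccc1Cl` the chain runs C9, N3, O2, with a formal positive charge on N3 and a formal negative charge on O2. C9 carries a phenyl ring, and that ring bears a chlorine on the carbon next to its point of attachment. In the terminal alkyne `[CH:1]#[C:4]C1CC1` C1 carries a hydrogen and C4 carries a cyclopropyl group.

Which bonds change? Two bonds form, C9-C4 and O2-C1, and they form in the same step. The reacting atoms C9, N3, O2, C1 and C4 form a ring of five atoms at the transition state. C9-N3 and C4-C1 are triple bonds as drawn in the two reactants, and in the product `Clc1ccccc1-c1nocc1C1CC1` both stand inside a five-membered ring.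

What differs from member to member? Only the group on C4. The nitrile oxide with its chlorophenyl ring stays the same in all four, and the alkyne changes: `[CH:1]#[C:4]C(F)(F)F` carries trifluoromethyl, `[CH:1]#[C:4]C` methyl and `[CH:1]#[C:4]OC` methoxy. The group sits directly on a reacting atom, and in every product it stands on the ring carbon beside C9, the carbon with the chlorophenyl ring. Three of the groups, cyclopropyl, trifluoromethyl and methyl, are joined to C4 through a carbon atom. The methoxy group is joined to C4 through its oxygen atom. C1 keeps its hydrogen in all four.

What would one guess from these drawings alone? The forecaster reasoned that the group on C4 would act in two ways: through how it polarized the triple bond and through how far it got in the way of the forming C9-C4 bond beside the aryl ring. The forecaster assumed that O2 would be the electron-rich end and would attack C1. A group that drew electron density out of the triple bond should make C1 electrophilic and should ease this path. The forecaster judged that the trifluoromethyl group would do this, so it expected the lowest barrier there. A group that pushed density into the triple bond should put it on C1 and should raise the barrier. The methyl group was thought to be a weak donor of small size, and it should sit just above trifluoromethyl. The cyclopropyl group should donate more strongly through its bent bonds, and it should take up more room beside the chlorophenyl ring, which would put it above methyl. The methoxy group was thought to be the strongest donor, and the forecaster reasoned that the mismatch at C1 would outweigh its small size and give the highest barrier.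

How high are the barriers? Unless something else is named, an energy here is an electronic energy at ωB97M-V/def2-TZVP on geometries from B3LYP-D3(BJ)/def2-SVP in the gas phase and a barrier is counted from the separated molecules. The blind forecast that the barriers would rise in the order the trifluoromethyl member, the methyl member, the cyclopropyl member and the methoxy member holds as far as the calculation tells them apart: in rising order of the barrier in electronic energy above the separated molecules at ωB97M-V/def2-TZVP//B3LYP-D3(BJ)/def2-SVP in the gas phase: the trifluoromethyl member, 10.5 kcal/mol; the cyclopropyl member, 15.3 kcal/mol, and the methoxy member, 16.2 kcal/mol, and the methyl member, 16.3 kcal/mol, about the same. At this level, though, the methyl member lies further above the trifluoromethyl member than the forecaster expected. The series covers a range of 5.8 kcal/mol between the lowest and the highest value of the barrier in electronic energy above the separated molecules at ωB97M-V/def2-TZVP//B3LYP-D3(BJ)/def2-SVP in the gas phase in the series.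

Does the reaction energy change from member to member as well? In rising order of the reaction energy in electronic energy between the separate, relaxed molecules of the two sides at ωB97M-V/def2-TZVP//B3LYP-D3(BJ)/def2-SVP in the gas phase: the trifluoromethyl member, -87.2 kcal/mol; the methoxy member, -86.0 kcal/mol; the cyclopropyl member, -82.2 kcal/mol, and the methyl member, -81.2 kcal/mol, about the same.

Next come the bonds and the charges at the saddle point. Bond orders are Wiberg bond orders in the IAO basis and charges are IAO charges, at B3LYP-D3(BJ)/def2-SVP. How far have the two new bonds come at the transition state? The transition state is early in all four members. The two forming bonds have made 21% of their change in bond order on average at the transition state of the cyclopropyl member, and the two forming bonds have made 20% of their change in bond order on average at the transition state of the trifluoromethyl member. The two forming bonds have made 21% of their change in bond order on average at the transition state of the methyl member, and the two forming bonds have made 20% of their change in bond order on average at the transition state of the methoxy member.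

How evenly do the two new bonds change? The calculation finds a synchronicity of 0.95 at the transition state of the cyclopropyl member and a synchronicity of 0.99 at the transition state of the trifluoromethyl member. The other two structures have a synchronicity of 0.94 at the transition state of the methyl member and a synchronicity of 0.90 at the transition state of the methoxy member. Bond by bond, C9-C4 and O2-C1 are about equally far along at the transition state of the cyclopropyl member, and O2-C1 and C9-C4 are about equally far along at the transition state of the trifluoromethyl member. C9-C4 and O2-C1 are about equally far along at the transition state of the methyl member.

Where does the charge sit on the alkyne carbons? On the carbon with the varied group, in rising order of the charge on C4 at the transition state: the trifluoromethyl member, -0.14 e; the cyclopropyl member, -0.06 e, and the methyl member, -0.05 e, about the same; the methoxy member, 0.11 e. The carbon that keeps its hydrogen comes next: in rising order of the charge on C1 at the transition state: the methoxy member, -0.28 e; the methyl member, -0.19 e, and the cyclopropyl member, -0.18 e, about the same; the trifluoromethyl member, -0.11 e.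

What of the two atoms of the nitrile oxide that take up the new bonds? The optimised structures hold C9 with a charge of 0.02 e at the transition state of the cyclopropyl member and O2 with a charge of -0.30 e. Beside them stand C9 with a charge of 0.04 e at the transition state of the trifluoromethyl member and O2 with a charge of -0.29 e. Here C9 with a charge of 0.01 e at the transition state of the methyl member goes with O2 with a charge of -0.30 e. The remaining pair is C9 with a charge of 0.02 e at the transition state of the methoxy member and O2 with a charge of -0.28 e.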